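On seeing the structures, the forecaster thought of a four-membered ring closure that should not go smoothly. The two reactants are `C=C(O)O` and `CC(N)=O`, and the product is the single molecule `C[C@]1(N)OCC1(O)O`. With labels the step is `O[C:7](O)=[CH2:6].C[C:1](N)=[O:4]>>C[C@:1]1(N)[O:4][CH2:6][C:7]1(O)O`. C6 is the methylene carbon of the alkene, and C7 next to it bears two hydroxyl groups. C1 is the carbonyl carbon of the amide, with a methyl group and an amino group on it, and O4 is its oxygen. Two new bonds are needed: C1-C7 forms and O4-C6 forms, so the four labelled atoms close a ring of four. C7-C6 drops to a single bond, and C1-O4 drops to a single bond as well.

The forecaster reasoned that a ring this small would give the two new bonds very unequal progress. It reasoned that positive charge on C7 would be spread onto the two hydroxyl oxygens. The forecaster held that the nitrogen would push electron density onto O4, so that O4 should be the atom that reaches for C6. From this it expected a tight O4-C6 contact at the transition state, and it expected C1-C7 to be stretched. On the energy, the forecaster argued that the amide would be reluctant to give up its conjugation, and that the separated charges would get no help from a solvent. With one bond pictured as made and the other as open, the forecaster judged that the transition state should be central.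

Next comes the saddle point itself. The calculation gives C1-C7 at 2.02 Å and O4-C6 at 2.00 Å at the transition state. How much bonding goes with these distances? For what comes next, by bond order is meant the Wiberg bond order in the IAO basis, by charge the IAO charge, at B3LYP-D3(BJ)/def2-SVP on the data set's geometries. On the two new bonds, the bond order of C1-C7 at the transition state, 0.37, and that of O4-C6, 0.36, are about the same. For the two bonds drawn double in the reactants, the calculation gives a C7-C6 bond order of 1.24 at the transition state and a C1-O4 bond order of 1.17. On how much of the change is done: C1-C7 has made 41% of its change in bond order, and O4-C6 has made 38% of its change in bond order. The progress of the two new bonds is thus more nearly equal than the forecaster expected. The charges at the amide end come out as C1 with a charge of 0.44 e and O4 with a charge of -0.61 e. At the alkene end the calculation finds C7 with a charge of 0.23 e and C6 with a charge of -0.09 e.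

How high is the climb? A word on conventions: the level is B3LYP-D3/TZVP in the gas phase and the energies are given in electronic energy, unless something else is named; a barrier is counted from the separate reactants, each as the data set optimised it on its own. The energies are the RGD1 data set's own, at B3LYP-D3/TZVP; the set assigned the saddle point to this reaction with a trained classifier and reports no path followed from it at a DFT level; bond orders and charges are ours, at B3LYP-D3(BJ)/def2-SVP on the data set's geometries. For the forward step the calculation gives a 63.1 kcal/mol barrier in electronic energy at B3LYP-D3/TZVP in the gas phase (above the separate reactants, each as the data set optimised it on its own). Between the two sides it gives a reaction energy of 8.2 kcal/mol in electronic energy at B3LYP-D3/TZVP in the gas phase (between the molecules of the two sides, each as the data set optimised it on its own). Opening the ring again meets a reverse barrier of 55.0 kcal/mol in electronic energy at B3LYP-D3/TZVP in the gas phase (above the product as the data set optimised it on its own).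

That leaves the guesses, one at a time. On the carbon-oxygen contact: the blind forecast of 1.95 Å for O4-C6 at the transition state came out 0.05 Å too short, which counts as a hit. On the carbon-carbon contact: the forecast of 2.30 Å for C1-C7 came out 0.28 Å too long. On the look of the transition state: the blind forecast that the transition state would be central does not hold: this is an early transition state. On the height of the climb: the blind forecast of 38.0 kcal/mol for the barrier in electronic energy at B3LYP-D3/TZVP in the gas phase (above the separate reactants, each as the data set optimised it on its own) came out 25.1 kcal/mol too low. A second calculation, at the more reliable ωB97M-V/def2-TZVP//B3LYP-D3(BJ)/def2-SVP and with each molecule at its lowest located minimum, gives this step a forward barrier of 71.4 kcal/mol.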